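`N#C[C:4]1(C#N)[CH2:2][N:5]1c1ccccc1Cl`

C4-C2 has to break and N5-C2 rises to a double bond; no bond forms between atoms that were apart. The reaction as drawn is `N#C[C:4]1(C#N)[CH2:2][N:5]1c1ccccc1Cl>>N#C[C-:4](C#N)[N+:5](c1ccccc1Cl)=[CH2:2]`. As drawn, from left to right, this step is a ring opening of an aziridine to an azomethine ylide.

The reactant holds a three-membered ring. Its corners are C4, which carries two cyano groups, C2, a methylene, and N5, which carries the chlorophenyl group. On the right of the arrow that ring is gone. C4 is still joined to N5, keeps both cyano groups and is drawn with a minus sign; N5 is drawn with a plus sign and holds the methylene end C2 by a double bond. The cyano groups and the chlorophenyl group keep their connections from one side to the other.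

So much can be read off the drawings. What they leave open is the path between them. In how many stages do the bonds change? How far apart do C4 and C2 come along the way? Where on that stretch does the transition state lie, and how high is the barrier? And how high does the last point of the stretch stand above the end of the path?

To follow the path, energies and bond orders each need a convention. Barriers are counted from the minimum at the reactant end of the path; unless something else is named they are given in electronic energy, in the gas phase, at B3LYP-D3(BJ)/def2-SVP. Throughout, the bond orders are of Wiberg's kind, in the IAO basis.

The number of stages comes next. Along the path the bonds change in one stage.

Now to the atoms themselves. C4 and C2 are the pair to watch, two corners of the ring that the right-hand side of the arrow no longer joins. How far apart do they stand near the opening of the stretch, and what is the energy there? At 5% of the stretch of the path in which the bonds change the electronic energy at B3LYP-D3(BJ)/def2-SVP in the gas phase is 9.5 kcal/mol above the minimum at the reactant end of the path, with C4-C2 at 1.61 Å (bond order 0.85).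

The next thing to look at is the change in C4-C2 itself, the bond that has to go. At which point of the stretch has that change come to its midpoint? C4-C2 reaches half of its change at 58% of the stretch of the path in which the bonds change.

Where, on the same stretch, is the transition state? The transition state lies at 68% of that stretch, and judged by how far the bond changes have come, the transition state is late.

How high is the top of the path? The climb comes out as a 25.2 kcal/mol barrier in electronic energy above the minimum at the reactant end of the path at B3LYP-D3(BJ)/def2-SVP in the gas phase. Beside it stands a 33.7 kcal/mol barrier in electronic energy above the minimum at the reactant end of the path at ωB97M-V/def2-TZVP//B3LYP-D3(BJ)/def2-SVP in the gas phase.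

Beyond the top, the same two atoms remain the thing to look at, now at the close of the stretch. What is left between C4 and C2 there? At 98% of the stretch of the path in which the bonds change the electronic energy at B3LYP-D3(BJ)/def2-SVP in the gas phase is 22.3 kcal/mol above the minimum at the reactant end of the path, with C4-C2 at 2.18 Å (bond order 0.28). The point at 98% of that stretch is not the path's end: its energy stands 23.2 kcal/mol above the minimum at the product end of the path. The calculation gives a reaction energy in electronic energy between the minima at the two ends of the path at B3LYP-D3(BJ)/def2-SVP in the gas phase that comes to -0.9 kcal/mol. With the geometries unchanged, a better level, ωB97M-V/def2-TZVP, gives this step a reaction energy of +7.2 kcal/mol. In electronic energy the step is therefore uphill, not downhill.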